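A: What lay before the forecaster were the drawn structures, the list of bonds that change, and the method. No length, no bond order and no energy of the calculation lay before it.

B: Then give me the structures, as anyone can read them.

A: The reactant is `[H]/N=C\[NH:8][CH2:5][NH:9][C:7]#N`. The methylene carbon C5 sits between two nitrogens, N8 and N9. N9 carries the cyano carbon C7. The products are `[NH:9]=[CH2:5]` and `[H]/N=C\[NH:8][C:7]#N`.

B: Which bonds change between the two drawings?

A: N8-C7 forms. N9-C7 breaks, and C5-N8 breaks. C5-N9 rises to a double bond. The reacting atoms N8, C5, N9 and C7 make a ring of four atoms at the transition state.

B: How did the forecaster reason toward a barrier?

A: The forecaster reasoned that a shift through so small a ring would be costly. It reasoned that the forming and breaking bonds would lie almost parallel (mistakenly, since the forming bond meets each breaking bond at a corner of the ring), so that overlap should be poor. The forecaster judged N8 a weaker nucleophile than a simple amine because of its conjugation with the neighbouring double bond. It thought N9 could leave only because a double bond to C5 would arise in exchange.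

B: And the look of the transition state?

A: The forecaster assumed that the bonds made and lost would be alike in strength. It concluded that the transition state should be central. The forecaster expected C5-N8 to be clearly stretched beyond a normal single bond. It expected N9-C7 to be stretched by a smaller amount, since it thought the cyano carbon would resist pyramidalisation.

The RGD1 data set gives the saddle point and the energies: electronic energies at B3LYP-D3/TZVP in the gas phase, each side as the set optimised it, each molecule on its own. Ours, on the set's geometries, are the bond orders (Wiberg, IAO basis) and the IAO charges, at B3LYP-D3(BJ)/def2-SVP. The set assigned the saddle point to this reaction with a trained classifier, and it reports no path followed from it at a DFT level.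

B: What does the geometry at the saddle point look like, beginning with the new bond?

A: The optimised structure has N8-C7 at 1.52 Å at the transition state.

B: And the bond from C7 to the departing nitrogen?

A: There the saddle point shows N9-C7 at 1.63 Å. The forecast of 1.85 Å for N9-C7 was 0.22 Å too long.

B: The bond at the methylene carbon is left.

A: The calculation finds C5-N8 at 1.91 Å. On that length, the forecast of 2.05 Å for C5-N8 was 0.14 Å too long, which counts as a hit.

B: Lengths are one measure. What do the bond orders say?

A: The analysis assigns a bond order of 0.82 for N8-C7, a bond order of 0.67 for N9-C7 and a bond order of 0.52 for C5-N8. The fourth side of the ring has a bond order of 1.29 for C5-N9.

B: How far has each bond come, counted as a share?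

A: Bond by bond: N8-C7 has made 70% of its change in bond order, and N9-C7 has made 45% of its change in bond order. For the third, C5-N8 has made 50% of its change in bond order.

B: And averaged?

A: On average the three forming and breaking bonds stand at 55% of their change in bond order. Alongside it stands a synchronicity of 0.86 at the transition state. As to where the saddle point stands between the two sides: the blind forecast that the transition state would be central holds: the transition state is central.

B: Now the energies. What separates the two sides?

A: The data set's energies give a 22.4 kcal/mol reaction energy.

B: And the way back?

A: For the reverse reaction there is a 55.7 kcal/mol reverse barrier above the separate products.

B: How high is the forward climb?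

A: The computed saddle point stands at a barrier above the reactant that comes to 78.1 kcal/mol. The blind forecast of 42.0 kcal/mol for the barrier was 36.1 kcal/mol too low.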